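Student: I swapped the difluoromethyl group on a ketone for an ethyl group; what changes in its ring-forming reaction?

Tutor: What does one group do to a step when it stands on an atom that gains a bond? Let us read the structures before any number. The difluoromethyl member is drawn as `[CH:7]#[N+:8][CH2-:1].FC(F)[C:9](C1CC1)=[O:2]>>FC(F)[C@@:9]1(C2CC2)[CH:7]=[N:8][CH2:1][O:2]1`, and the ethyl member as `[CH:7]#[N+:8][CH2-:1].CC[C:9](C1CC1)=[O:2]>>CC[C@@:9]1(C2CC2)[CH:7]=[N:8][CH2:1][O:2]1`. One molecule is the same in both, `[CH:7]#[N+:8][CH2-:1]`, a chain of C7, N8 and C1 with a charged methylene end. In both members the ketone carries a cyclopropyl ring on its carbonyl carbon C9, and the two differ in one group on that atom: difluoromethyl or ethyl. Two bonds form, C7-C9 and C1-O2, while C9-O2 drops to a single bond and C7-N8 drops from a triple to a double bond. The varied group sits directly on C9, an atom that gains a bond, and O2 is bonded to that same atom.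

That leaves three questions. How high is the barrier for each member? Does C7-C9, the bond into the substituted atom, look any different between them? And what of C1-O2, the other new bond?

Take the barrier now. The setting, unless another is named: electronic energy, ωB97M-V/def2-TZVP//B3LYP-D3(BJ)/def2-SVP, the gas phase, with a barrier measured from the separated molecules. The calculation finds that going from the difluoromethyl member to the ethyl member raises the barrier in electronic energy above the separated molecules at ωB97M-V/def2-TZVP//B3LYP-D3(BJ)/def2-SVP in the gas phase by 7.1 kcal/mol, from -0.5 kcal/mol to 6.6 kcal/mol.

Now to the two transition states. Charges are IAO charges and bond orders are Wiberg bond orders in the IAO basis, at B3LYP-D3(BJ)/def2-SVP. The transition state is early in both members.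

The bond to ask about now is C7-C9, the one that reaches the atom bearing the group. The two members are about the same in the C7-C9 distance, the charge on C7, the charge on C1 and the charge on O2, all at the transition state.

Then comes C1-O2, the other new bond. At this bond, C1-O2 at the transition state of the difluoromethyl member, 2.48 Å, is longer than that bond at the transition state of the ethyl member, 2.38 Å.

How do the two new bonds stand within each member? At the transition state of the difluoromethyl member, C1-O2 is less advanced than C7-C9, and C7-C9 is further along than C1-O2 at the transition state of the ethyl member.

What charge sits on the atom that carries the group? The charge on C9 at the transition state of the ethyl member, 0.31 e, is more positive than that at the transition state of the difluoromethyl member, 0.28 e.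

Where does each step end? In the calculation, the reaction energy in electronic energy between the separate, relaxed molecules of the two sides at ωB97M-V/def2-TZVP//B3LYP-D3(BJ)/def2-SVP in the gas phase for the ethyl member, -54.5 kcal/mol, is higher than that for the difluoromethyl member, -60.7 kcal/mol.

Does the barrier go along with the C1-O2 distance at the transition state in this pair?

In this pair the lower barrier in electronic energy above the separated molecules at ωB97M-V/def2-TZVP//B3LYP-D3(BJ)/def2-SVP in the gas phase goes with the longer C1-O2 distance at the transition state.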